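`CC(=O)[CH:2]=[N+:3]=[N-:4].COC[C:7](C)=[S:1]`

On the left of the reaction, an acetyl group and one hydrogen sit on C2 of the diazo compound `CC(=O)[CH:2]=[N+:3]=[N-:4]`, and a methyl group and a methoxymethyl group sit on C7 of `COC[C:7](C)=[S:1]`, where C7 carries the sulfur atom S1. On the right stands `COC[C@@:7]1(C)[N:4]=[N:3][C@@H:2](C(C)=O)[S:1]1`. As drawn, from left to right, this step is a 1,3-dipolar cycloaddition of a diazo compound to a thiocarbonyl group. In the diazo compound, C2 is doubly bonded to N3 and N3 is doubly bonded to the terminal nitrogen N4, with a formal positive charge on N3 and a formal negative charge on N4. The sulfur compound has a double bond between C7 and S1 and carries no formal charge. Two bonds form: C2-S1 joins the diazo carbon to the sulfur, and N4-C7 joins the terminal nitrogen to the thiocarbonyl carbon. The C2-N3 bond drops to a single bond, and the S1-C7 bond drops to a single bond. The product is a neutral five-membered ring, with S1, C2, N3, N4 and C7 in that sequence and a double bond between the two nitrogen atoms. It contains every atom of both reactants. C2 and C7 are drawn as stereocentres in the product. The energies are electronic, in the gas phase; each reaction energy is taken between the separate, relaxed molecules of the two sides; one set of geometries, optimised at B3LYP-D3(BJ)/def2-SVP, serves both levels. The reaction energy of this step is -26.1 kcal/mol at M06-2X/def2-TZVP, -29.9 kcal/mol at ωB97M-V/def2-TZVP: a shift of -3.8 kcal/mol. For this class (71 counted steps), the shift has its median at -3.3 kcal/mol; -4.0 kcal/mol to -2.6 kcal/mol holds eight of ten; among those counted, this step lies inside that span. For a further step of this class, take 3.3 kcal/mol off its reaction energy at M06-2X/def2-TZVP to estimate the one at ωB97M-V/def2-TZVP; 0.7 kcal/mol is the margin, that span's farthest reach from its median; that margin is on the change of level alone. For this step the rule yields -26.1 kcal/mol less 3.3 kcal/mol, that is -29.4 kcal/mol; the calculation at ωB97M-V/def2-TZVP has -29.9 kcal/mol, 0.5 kcal/mol away, inside the margin.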